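Question: in the step below, which bonds of the lactone are lost, which change their order, and what stands on each side?

In `O=[C:3]1[CH2:9]/[C:1](=C\c2ccccn2)[O:8]1>>O=[C:3]=[O:8].C(c1ccccn1)=[C:1]=[CH2:9]`, C3 carries a carbonyl oxygen, C9 is a methylene carbon with two hydrogens, and C1 carries an exocyclic double bond to a carbon that bears a pyridine ring, attached at the ring carbon next to the ring nitrogen.

The step drawn here, read from left to right, is a loss of carbon dioxide from a 4-alkylidene beta-lactone to an allene.

The left side is a single molecule, `O=[C:3]1[CH2:9]/[C:1](=C\c2ccccn2)[O:8]1`, a lactone with a four-membered ring. The right side holds two molecules: carbon dioxide, `O=C=O`, and the allene `[CH2:9]=[C:1]=Cc1ccccn1`, a chain of three carbons joined by two double bonds, with the pyridine ring on one terminal carbon and C9 as the other terminal carbon.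

Two bonds break: C9-C3, between the methylene carbon and the carbonyl carbon, and O8-C1, between the ring oxygen and the alkylidene carbon. No pair of atoms that is unbonded on the left is bonded on the right. C9-C1 rises to a double bond, which makes C1 the central carbon of the allene. C3-O8 rises to a double bond, which makes C3 the carbon of carbon dioxide, with O8 as a terminal oxygen.

The two reaction energies told here are taken between the separate, relaxed molecules of the two sides, as the product side's energy less the reactant side's; the geometries, the harmonic frequencies and the energies all come from one level, B3LYP-D3(BJ)/def2-SVP in the gas phase; in this class one molecule becomes two; 298.15 K, every species an ideal gas at 1 atm. A correction of -14.3 kcal/mol leads from this step's reaction energy of 3.6 kcal/mol in electronic energy to -10.7 kcal/mol in free energy. By itself the entropy term is -12.1 kcal/mol: each of the two products has translation and rotation of its own, where the one reactant had a single share; zero-point energy and thermal enthalpy make up the other -2.2 kcal/mol of the correction. Taking every class together, over 8,144 computed steps in which one molecule becomes two, none larger than 24 non-hydrogen atoms, the middle one of the corrections is -15.1 kcal/mol; four in five stay between -17.1 kcal/mol and -13.3 kcal/mol; without a class to go by, the estimate is the electronic reaction energy less 15.1 kcal/mol, give or take 2.0 kcal/mol. The margin is too narrow for some kinds of splitting, though, which take off about 18 kcal/mol. For the 60 steps counted in this class alone the correction has a median of -14.1 kcal/mol and spans -14.3 kcal/mol to -13.6 kcal/mol in four cases of five; this step lies at the lower end of that range. For a further step of the class: take 14.1 kcal/mol off its electronic reaction energy to obtain the one in free energy; margin 0.5 kcal/mol, as far as that range reaches from the median; neither margin says how accurate a reaction energy is at this level: each measures the spread of the correction. The coarser rule, worked on this step, gives -11.5 kcal/mol where the calculation has -10.7 kcal/mol: 0.8 kcal/mol apart, inside the coarser rule's margin of 2.0 kcal/mol. By the class's rule the estimate is 3.6 kcal/mol less 14.1 kcal/mol, or -10.5 kcal/mol: a gap of 0.2 kcal/mol to the computed -10.7 kcal/mol, inside that rule's margin of 0.5 kcal/mol; of the two the class's rule lands nearer.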